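This case turns on two small molecules and on what sits on their reacting atoms. In `[O-:1][N+:7]#[C:3]Br`, a bromine atom is bonded to C3, C3 is triply bonded to N7, and N7, with its formal positive charge, is bonded to O1, which has the formal negative charge. In `[CH2:4]=[C:8](C)Oc1ccccc1`, C4 is a methylene end, doubly bonded to C8, and C8 bears a methyl group and a phenoxy group. The oxygen of that phenoxy group is a different atom from O1, and it stays on C8 on both sides of the drawing. The reaction as drawn is `Br[C:3]#[N+:7][O-:1].C[C:8](Oc1ccccc1)=[CH2:4]>>C[C@@:8]1(Oc2ccccc2)[O:1][N:7]=[C:3](Br)[CH2:4]1`.

As drawn, from left to right, this step is a 1,3-dipolar cycloaddition of a nitrile oxide to an alkene.

Two bonds form, C3-C4 and O1-C8. Throughout, bond orders are Wiberg bond orders in the IAO basis. As drawn, C4-C8 drops to a single bond, and C3-N7 goes from a triple to a double bond. The drawn product holds a five-membered ring, with the bromine still on its carbon and the methyl and phenoxy groups sharing one ring carbon. What stays open is the place of the transition state, its height and the order in which the two new bonds change.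

Unless something else is named, an energy here is an electronic energy at B3LYP-D3(BJ)/def2-SVP in the gas phase and a barrier is counted from the complex of the two partners. Take C3 and C4, and O1 and C8, the atoms of the two new bonds. In the calculation, the point at 3% of the stretch of the path in which the bonds change has an electronic energy at B3LYP-D3(BJ)/def2-SVP in the gas phase of 7.4 kcal/mol above the complex of the two partners, with 2.51 Å for C3-C4 (bond order 0.08), 2.85 Å for O1-C8 (0.04).

Where does the transition state lie? The transition state lies at 18% of the stretch of the path in which the bonds change. How far have the two forming bonds come at that point? Early or late is judged here by the bond orders: on average the two forming bonds have come 19% of their way at the transition state (early under 40%, late over 60%), which makes it early; the place on the way, in per cent of the stretch, is a second measure. How high does the transition state stand? The calculation gives a barrier that comes to 10.0 kcal/mol above the complex of the two partners, in electronic energy at B3LYP-D3(BJ)/def2-SVP in the gas phase. Alongside it stands a barrier that comes to 13.9 kcal/mol above the complex of the two partners, in electronic energy at ωB97M-V/def2-TZVP//B3LYP-D3(BJ)/def2-SVP in the gas phase.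

Do the two bonds change together or one after the other? Along the path C3-C4 changes before O1-C8. At what place on the path does each of them reach the midpoint of its change? C3-C4 reaches half of its change at 31% of the stretch of the path in which the bonds change, and O1-C8 reaches half of its change at 63% of that stretch. Along the path the bonds change in one stage.

The bonds to look at next are again C3-C4 and O1-C8. In the computed path, the point at 51% of the stretch of the path in which the bonds change has an electronic energy at B3LYP-D3(BJ)/def2-SVP in the gas phase of 9.2 kcal/mol below the complex of the two partners, with 1.69 Å for C3-C4 (bond order 0.85), 2.39 Å for O1-C8 (0.36). The path goes on beyond the point at 51% of that stretch: the energy there is still 38.7 kcal/mol above the minimum at the product end of the path. The step has a reaction energy that comes to -47.9 kcal/mol between the minima at the two ends of the path, in electronic energy at B3LYP-D3(BJ)/def2-SVP in the gas phase. With the geometries unchanged, a better level, ωB97M-V/def2-TZVP, gives this step a reaction energy of -57.5 kcal/mol.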